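Drawn as `COC(=O)[C:8]1=[C:6](C=O)[CH2:4][N:3]=[N:7][CH2:9]1>>COC(=O)[C:8]([C:6](C=O)=[CH2:4])=[CH2:9].[N:3]#[N:7]`, the starting ring carries a methyl ester group on C8 and a formyl group on C6. These two carbons are joined by the one carbon-carbon double bond of the ring. Each has a methylene neighbour: C9 stands next to C8, and C4 stands next to C6. The methylene carbons in turn hold the nitrogen atoms, C4 bonded to N3 and C9 bonded to N7, and N3 and N7 are joined by a double bond. The ring therefore has six members, four carbons and two nitrogens. C4 and C9 each carry two hydrogens beyond their ring bonds, so the ester group and the formyl group each stand one atom away from a carbon-nitrogen bond of the ring.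

The right-hand side of the reaction fixes what has to change. The nitrogen pair leaves as `[N:3]#[N:7]`, so C4-N3 breaks and C9-N7 breaks, and N7-N3 rises to a triple bond. The carbon remainder opens to `[CH2:4]=[C:6](C=O)[C:8](=[CH2:9])C(=O)OC`, a chain that runs C4, C6, C8, C9. In it C4-C6 rises to a double bond, C8-C9 rises to a double bond, and C6-C8 drops to a single bond. The two methylene carbons of the ring become the two ends of the diene, and the formyl group and the ester group keep their carbons, now the inner pair of the chain. Counted on the drawing, each of the six ring atoms takes part in a bond change. The drawing leaves open the sequence of the two carbon-nitrogen cleavages, and this discussion takes up another matter: the height of the saddle point between the ring and the two fragments.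

Energies are electronic, at B3LYP-D3(BJ)/def2-SVP; the barrier is counted from the minimum at the reactant end of the path; each number in a solvent rests on single points at the gas-phase geometries and is set against the gas phase; 0.5 kcal/mol or less counts as about the same. The calculation assigns this step a barrier of 9.1 kcal/mol in the gas phase. For acetonitrile, the conductor-like model raises the barrier by 1.0 kcal/mol; SMD raises it by 2.0 kcal/mol. For toluene, the conductor-like model raises the barrier by 0.6 kcal/mol; SMD raises it by 1.3 kcal/mol. In the conductor-like model the barrier comes out about the same in acetonitrile and in toluene: 0.4 kcal/mol apart. Charges are IAO charges. The labelled atoms are the six ring atoms as drawn, C4, C6, C8, C9, N3 and N7: at them C4-N3 and C9-N7 break, C4-C6 and C8-C9 rise to double bonds, C6-C8 drops to a single bond, and N7-N3 rises to a triple bond. Signs aside, the labelled atoms bear about as much charge at the transition state as at the reactant end of the path. Take 100 steps computed alike whose labelled atoms bear about as much charge, signs aside, at the transition state: acetonitrile in the conductor-like model lowers the barrier in 48 of them, leaves it about the same in 35 and raises it in 17; this step is among the 17 with the higher barrier; in SMD acetonitrile raises this step's barrier.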